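Start with what sits on the reacting atoms in `COC(OC)[C@@H]1C[C@:5]2(C)[N:8]=[CH:9][C@H:3]1[N:1]=[N:6]2>>COC(OC)[C@@H]1C[C:5](C)=[N:8][CH:9]=[CH:3]1.[N:1]#[N:6]`: C5 is a bridgehead carbon carrying a methyl group, and C3 is the other bridgehead, carrying one hydrogen. The ring carbon next to C3 carries a dimethoxymethyl group, and a methylene group links that carbon to C5. As drawn, from left to right, this step is a retro-Diels-Alder loss of dinitrogen from the bicyclic adduct of an azine and an alkene. In the reactant, `COC(OC)[C@@H]1C[C@:5]2(C)[N:8]=[CH:9][C@H:3]1[N:1]=[N:6]2`, three bridges of two atoms each join the bridgeheads: N1 and N6, joined by a double bond; N8 and C9, also joined by a double bond; and the pair of saturated ring carbons. C5 is bonded to N6 and N8, while C3 is bonded to N1 and C9. Two bonds break, C5-N6 and N1-C3. N6-N1, a double bond in the reactant, is the triple bond of dinitrogen, `N#N`, in the product. The other product, `COC(OC)[C@H]1[CH:3]=[CH:9][N:8]=[C:5](C)C1`, is a six-membered ring holding one nitrogen. In it, C5-N8 rises to a double bond, C9-N8 drops to a single bond, and C3-C9 rises to a double bond. The geometries come from B3LYP-D3(BJ)/def2-SVP; the barriers, electronic energies in the gas phase, count from the reactant at its lowest located minimum. 9.0 kcal/mol at M06-2X/def2-TZVP, 10.4 kcal/mol at ωB97M-V/def2-TZVP: this step's barrier moves by +1.4 kcal/mol between the two. For that change the class's median is +1.3 kcal/mol over 376 steps computed alike; eight of ten lie between +1.2 kcal/mol and +1.5 kcal/mol; this step lies inside that span. For a next step computed alike expect the barrier at ωB97M-V/def2-TZVP within 0.2 kcal/mol of its barrier at M06-2X/def2-TZVP plus the class's median: the sum lay that near in eight of ten or more of the steps counted. This step's own barriers, 9.0 kcal/mol at M06-2X/def2-TZVP and 10.4 kcal/mol at ωB97M-V/def2-TZVP, differ by 1.4 kcal/mol; the sum with the median, 10.3 kcal/mol, is 0.1 kcal/mol off, within the allowance. The 376 steps counted include this step.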